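`[NH:3]=[CH2:4].N#C[CH:8]=O`

Notes to self on the addition of an aldehyde carbon-hydrogen bond across an imine. The reacting atoms C8, H8, C4 and N3 form a ring of four atoms at the transition state, and every bond that changes lies on that ring.

The partners are `[NH:3]=[CH2:4]` and `N#C[CH:8]=O`, and the product is `N#C[C:8](=O)[NH:3][CH3:4]`. In the aldehyde partner, C8 carries the carbonyl oxygen, the cyano group and H8. In the imine partner, N3 is doubly bonded to the methylene carbon C4 and carries one hydrogen of its own.

Reading the drawn structures, two bonds form and one breaks. N3-C8 forms, which gives the amide linkage of the product. C4-H8 forms, which turns the methylene end into a methyl group. C8-H8 breaks. C4-N3 drops to a single bond. The carbonyl group and the cyano group on C8 are drawn the same on both sides, so I leave them alone.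

Questions to carry along the path. Where in the stretch of bond changes does the transition state lie? How high is it? At the top, which of the two new bonds has come further? Does the path have one stage or several? Where do the atoms stand near the product end?

Conventions, so that I do not trip over them later: by bond order is meant the Wiberg bond order in the IAO basis, by charge the IAO charge. For the energies, what follows is electronic energy at B3LYP-D3(BJ)/def2-SVP in the gas phase wherever nothing else is named, with each barrier counted from the complex of the two partners.

Location of the top: the transition state comes at 46% of the stretch of the path in which the bonds change. The thing to look at there is H8, which sits between C8 and C4, and the contact of N3 with C8. In the computed path, 46% into the stretch of the path in which the bonds change, the electronic energy at B3LYP-D3(BJ)/def2-SVP in the gas phase stands at 58.6 kcal/mol above the complex of the two partners; C4-H8 is 1.63 Å long (bond order 0.25), N3-C8 is 1.69 Å long (0.62), C8-H8 is 1.31 Å long (0.55).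

Now the two new bonds against each other. The calculation finds that at the transition state, N3-C8 is further along than C4-H8. As for the character of the saddle point, judged by how far the bond changes have come, the transition state is early.

The midpoints of the three bonds that form or break are worth keeping side by side: N3-C8 is half changed at 47% of the stretch of the path in which the bonds change, C8-H8 is half changed at 50% of that stretch, and C4-H8 is half changed at 53% of that stretch.

On the number of stages, the path has a single stage.

The height of the climb comes out as a barrier in electronic energy above the complex of the two partners at B3LYP-D3(BJ)/def2-SVP in the gas phase that comes to 58.6 kcal/mol. A single-point energy on the same geometry yields a barrier in electronic energy above the complex of the two partners at ωB97M-V/def2-TZVP//B3LYP-D3(BJ)/def2-SVP in the gas phase that comes to 61.0 kcal/mol.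

Next, the product end. What to look at there is whether H8 has settled on C4, how long the amide linkage from N3 to C8 has become, and how distant H8 now is from C8. Close to the end of the stretch, 97% into the stretch of the path in which the bonds change, the electronic energy at B3LYP-D3(BJ)/def2-SVP in the gas phase stands at 14.5 kcal/mol below the complex of the two partners; C4-H8 is 1.11 Å long (bond order 0.94), N3-C8 is 1.43 Å long (1.04), C8-H8 is 2.09 Å long (0.01).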